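`C/[CH:3]=[N:4]/[C:2](C)(C)[CH3:6]`

On the nitrogen N4 of this imine sits a tert-butyl group, whose quaternary carbon C2 carries three methyl groups, one of them the labelled C6; N4 is also doubly bonded to C3, which bears a hydrogen and a further methyl group: `C/[CH:3]=[N:4]/[C:2](C)(C)[CH3:6]>>C/[CH:3]=[N+:4](\[CH3:6])[C-:2](C)C`. The class of this step gathers steps that start from one molecule, drawn from two public data sets and recomputed at one level, in each of which, as here, a carbon-nitrogen bond forms and a carbon-carbon bond breaks. The class takes in which changing bonds share an atom and leaves out all else in a structure; in size the members go up to 10 non-hydrogen atoms. Neither N4 nor C2 bears a formal charge in the reactant, and N4 has two neighbours, C2 and C3. The methyl carbon C6 is the atom that changes partners: C2-C6 breaks, C6-N4 forms, and both bonds belong to the same step, with C6 passing from C2 to the adjacent N4. At the saddle point three of the four labelled atoms, C2, C6 and N4, form a ring, and C3 lies outside it. What is new in the product is the methyl group on nitrogen: N4 now bears C2, C3 and C6 and a formal positive charge, while C2, left with two methyl groups and N4, bears a formal negative charge. The two formal charges stand on adjacent atoms. In this class one molecule passes through the saddle point; its barriers here are measured from the minimum at the reactant end of the path, at B3LYP-D3(BJ)/def2-SVP, gas phase, on that level's own geometries and harmonic frequencies. No vibration is ever at rest; what all of them keep at absolute zero is the zero-point energy, and its change enters the barrier. This step's barrier: 86.8 kcal/mol in electronic energy, 83.7 kcal/mol with zero-point energy; the correction is -3.1 kcal/mol. Counted over 250 of the class's steps, the correction has a median of -2.1 kcal/mol; the middle four fifths reach from -3.1 kcal/mol to -1.7 kcal/mol; the step told here lies at the lower end of that range. Taking 2.1 kcal/mol off the electronic barrier of each of these steps gave the one with zero-point energy to within 1.0 kcal/mol in at least four cases in five: the margin to keep. Tried on this step: 86.8 kcal/mol with 2.1 kcal/mol taken off comes to 84.7 kcal/mol; the calculation gives 83.7 kcal/mol: 1.0 kcal/mol off, inside the margin.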